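Notes on this step, reading the drawings before anything else. In `FC(F)[C:2]#[N+:5][S-:7]` C2 carries the difluoromethyl group and a triple bond to N5. N5 carries the formal plus charge and S7, at the end of the chain, the formal minus charge. So C2, N5 and S7 stand in a chain of three atoms, with the two outer atoms as the reacting ends. In `C[C:6](C)=[CH:3]OC(F)(F)F` the double bond runs from C6 to C3. C6 carries two methyl groups and no hydrogen. C3 carries one hydrogen and the oxygen of the trifluoromethoxy group, so that oxygen sits right next to a reacting atom.

The whole reaction as drawn: `FC(F)[C:2]#[N+:5][S-:7].C[C:6](C)=[CH:3]OC(F)(F)F>>C[C:6]1(C)[S:7][N:5]=[C:2](C(F)F)[C@H:3]1OC(F)(F)F`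

As drawn, from left to right, this step is a 1,3-dipolar cycloaddition of a nitrile sulfide to an alkene.

C2 pairs with C3 and S7 pairs with C6: C2-C3 forms and S7-C6 forms. C3-C6 drops to a single bond. C2-N5 is drawn triple on the left and double on the right. The product `C[C:6]1(C)[S:7][N:5]=[C:2](C(F)F)[C@H:3]1OC(F)(F)F` has a five-membered ring. In that ring S7 sits on C6, the carbon with the two methyl groups, and C2, with its difluoromethyl group, sits next to C3, the carbon with the trifluoromethoxy group. Two things are open: the place of the transition state and its height.

Housekeeping for the numbers: the level is B3LYP-D3(BJ)/def2-SVP in the gas phase and the energies are given in electronic energy, unless something else is named; a barrier is counted from the complex of the two partners. Also for later reading: the charges are IAO charges and the bond orders are of Wiberg's kind, in the IAO basis.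

The atoms to watch along the path are C2 and C3, S7 and C6. 1% into the stretch of the path in which the bonds change, the electronic energy at B3LYP-D3(BJ)/def2-SVP in the gas phase stands at 9.3 kcal/mol above the complex of the two partners; C2-C3 is 2.54 Å long (bond order 0.05), S7-C6 is 3.14 Å long (0.05).

Where does the transition state lie? The transition state comes at 29% of the stretch of the path in which the bonds change, and judged by how far the bond changes have come, the transition state is early.

How high does it stand? The calculation gives a barrier in electronic energy above the complex of the two partners at B3LYP-D3(BJ)/def2-SVP in the gas phase that comes to 14.4 kcal/mol. Right beside it stands a barrier in electronic energy above the complex of the two partners at ωB97M-V/def2-TZVP//B3LYP-D3(BJ)/def2-SVP in the gas phase that comes to 17.3 kcal/mol.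

Along the path the bonds change in one stage.

Back to C2-C3 and S7-C6, now at the other side of the stretch. 99% into the stretch of the path in which the bonds change, the electronic energy at B3LYP-D3(BJ)/def2-SVP in the gas phase stands at 26.5 kcal/mol below the complex of the two partners; C2-C3 is 1.54 Å long (bond order 0.96), S7-C6 is 2.16 Å long (0.83).

Note that the point at 99% of that stretch is not the path's end: its energy stands 10.9 kcal/mol above the minimum at the product end of the path. The step as a whole has a reaction energy of -37.4 kcal/mol in electronic energy between the minima at the two ends of the path at B3LYP-D3(BJ)/def2-SVP in the gas phase. With the geometries unchanged, a better level, ωB97M-V/def2-TZVP, gives this step a reaction energy of -47.8 kcal/mol.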